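We begin with what the forecaster could see: the two structures, the bonds that change, the level, the medium and the question asked. It saw no number from the calculation. So let us put the same things on the board. The reaction as drawn is `CC(C)(C)[c:6]1[n:9][n:7][cH:8][n:11][n:10]1.CO[C:1]#[CH:5]>>CO[C:1]1=[CH:5][C@H:8]2[N:7]=[N:9][C@:6]1(C(C)(C)C)[N:10]=[N:11]2`.

The step drawn here, read from left to right, is a Diels-Alder reaction of an azine with an alkyne.

Partner A is `CC(C)(C)[c:6]1[n:9][n:7][cH:8][n:11][n:10]1`, which bears C6, N7, C8, N9, N10 and N11, and partner B is `[CH:5]#[C:1]OC`, which bears C1 and C5. Partner A is a six-membered ring with four nitrogens. In that ring C6 carries the tert-butyl group and C8 carries a hydrogen. In partner B, C1 carries the methoxy group and C5 is the terminal carbon. The new bonds are C6-C1 and C8-C5. On the right of the arrow a double bond joins N7 to N9, another joins N10 to N11, and C1-C5 is drawn double.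

From these structures the forecaster reasoned that the four ring nitrogens would make partner A the electrophile. It reasoned that the methoxy group would make partner B the nucleophile. C5 should then bond to the ring carbon that bears only hydrogen. The forecaster judged that C6-C1 would be the long bond and C8-C5 the short one. The forecaster reasoned that a strongly exergonic step with a good match of partners should have an early transition state. It concluded that both forming bonds would still be long there. The forecaster assumed that lost translational and rotational freedom would add to the electronic barrier. The tert-butyl group should raise the barrier somewhat, and the methoxy group should compensate. It guessed one figure for the free-energy barrier and one for each forming bond.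

Now we go to the saddle point itself. The optimised structure has C8-C5 measuring 2.09 Å at the transition state. The forecast of 2.18 Å for C8-C5 was 0.09 Å too long, which counts as a hit. At the other end of the alkyne, the same structure has C6-C1 measuring 2.38 Å. Turning to that distance, the forecast of 2.48 Å for C6-C1 was 0.10 Å too long, which counts as a hit. For scale, the path ends with C6-C1 measuring 1.50 Å at the product end of the path and C8-C5 measuring 1.48 Å.

Distances alone leave the electrons out, so we need a second measure. Charges are IAO charges and bond orders are Wiberg bond orders in the IAO basis, at B3LYP-D3(BJ)/def2-SVP. The forming bonds stand at C8-C5 with a bond order of 0.35 at the transition state and C6-C1 with a bond order of 0.24. Inside the ring we find N10-N11 with a bond order of 1.58 and N9-N7 with a bond order of 1.58. Around C6 we read C6-N10 with a bond order of 1.26 and C6-N9 with a bond order of 1.26. Around C8 we read N11-C8 with a bond order of 1.24 and N7-C8 with a bond order of 1.24. The alkyne part shows C1-C5 with a bond order of 2.37. Now we can ask how far along the bonds have come. C8-C5 stands at 34% of its change in bond order, and C6-C1 stands at 24% of its change in bond order. The two forming bonds have made 29% of their change in bond order on average, with a synchronicity of 0.83 at the transition state. On the position of the saddle point along the path, the blind forecast that the transition state would be early holds: this is an early transition state. The path has a single stage.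

We turn to energies. Unless something else is named, an energy here is a free energy (low modes after Grimme, 1 M) at ωB97M-V/def2-TZVP on geometries from B3LYP-D3(BJ)/def2-SVP in the gas phase and a barrier is counted from the separated molecules. Start with the frontier orbitals of the two partners. Partner A has the HOMO of partner A at -6.4 eV at B3LYP-D3(BJ)/def2-SVP and the LUMO of partner A at -3.0 eV at B3LYP-D3(BJ)/def2-SVP. Partner B has the HOMO of partner B at -6.6 eV at B3LYP-D3(BJ)/def2-SVP and the LUMO of partner B at 1.3 eV at B3LYP-D3(BJ)/def2-SVP. The gap from the HOMO of partner A to the LUMO of partner B at B3LYP-D3(BJ)/def2-SVP, 7.8 eV, is larger than the gap from the HOMO of partner B to the LUMO of partner A at B3LYP-D3(BJ)/def2-SVP, 3.6 eV. At the saddle point, partner B has given up 0.07 e of charge at the transition state, and partner A has taken up 0.07 e of charge at the transition state.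

What does it cost to reach that structure? The bill opens with 17.4 kcal/mol of electronic energy to distort partner A into its transition-state shape at B3LYP-D3(BJ)/def2-SVP in the gas phase. Next comes 13.3 kcal/mol of electronic energy to distort partner B into its transition-state shape at B3LYP-D3(BJ)/def2-SVP in the gas phase. Against these stands an electronic interaction energy of -16.1 kcal/mol between the two distorted partners at the transition state at B3LYP-D3(BJ)/def2-SVP in the gas phase. We then write down a barrier of 14.7 kcal/mol in electronic energy above the separated molecules at B3LYP-D3(BJ)/def2-SVP in the gas phase. The whole step has a -31.7 kcal/mol reaction energy in free energy (low modes after Grimme, 1 M) between the separate, relaxed molecules of the two sides at ωB97M-V/def2-TZVP//B3LYP-D3(BJ)/def2-SVP in the gas phase. For the height of the climb itself, one set of structures, the saddle point and the minima on both sides as optimised at B3LYP-D3(BJ)/def2-SVP, gives a barrier in free energy (low modes after Grimme, 1 M) above the separated molecules in the gas phase of 27.0 kcal/mol at B3LYP-D3(BJ)/def2-SVP, 28.2 kcal/mol at M06-2X/6-31G(d), 32.5 kcal/mol at M06-2X/def2-TZVP, 27.8 kcal/mol at PBE0-D3(BJ)/def2-TZVP and 31.9 kcal/mol at ωB97M-V/def2-TZVP. The blind forecast of 27.0 kcal/mol for the barrier in free energy (low modes after Grimme, 1 M) above the separated molecules at ωB97M-V/def2-TZVP//B3LYP-D3(BJ)/def2-SVP in the gas phase was 4.9 kcal/mol too low.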